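`O=C(C(F)(F)F)/[CH:7]=[S+:9]/[O-:5].FC[C:1]#[CH:8]`

The ring to keep your eye on has five atoms: C7, S9, O5, C8 and C1. Here is the reaction as drawn: `O=C(C(F)(F)F)/[CH:7]=[S+:9]/[O-:5].FC[C:1]#[CH:8]>>O=C(C(F)(F)F)[C@H:7]1[S:9][O:5][CH:8]=[C:1]1CF`. On the left stand two small molecules. In one, C7 carries one hydrogen and a carbonyl group that bears a trifluoromethyl group, and C7 is double-bonded to S9. S9 has a formal plus charge, and O5, the oxygen on S9, has a formal minus charge. In the other, C8 is the end carbon with its hydrogen, and C1 is the inner carbon with the fluoromethyl group on it. These two carbons are the ends of the triple bond C1-C8.

Two bonds form to close the ring: C7-C1 is a new bond, and so is O5-C8. The product is a five-membered ring. In it, S9 sits between C7 and O5, C8 is joined to O5, and the formal charges are gone. C7-S9 drops to a single bond, and C1-C8 is drawn as a double bond that carries the fluoromethyl group on C1. C7 keeps its hydrogen and its carbonyl group.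

The step drawn here, read from left to right, is a 1,3-dipolar cycloaddition of a sulfine (a thiocarbonyl oxide) to an alkyne. This sulfine has two forms, and this step starts from the one with the larger group on carbon across from the oxygen; its barrier and reaction energy count from that form alone.

Anyone planning to make this ring wants to know where the top of the path lies and how high it stands. In what follows, unless something else is named, an energy here is an electronic energy at B3LYP-D3(BJ)/def2-SVP in the gas phase and a barrier is counted from the complex of the two partners. Likewise, by bond order is meant the Wiberg bond order in the IAO basis.

Look at the two pairs that must join, C7 with C1 and O5 with C8: 3% into the stretch of the path in which the bonds change, the electronic energy at B3LYP-D3(BJ)/def2-SVP in the gas phase stands at 7.0 kcal/mol above the complex of the two partners; C7-C1 is 2.68 Å long (bond order 0.06), O5-C8 is 2.47 Å long (0.07). Where does the transition state lie? 39% of the stretch of the path in which the bonds change lies before the transition state. How far along are C7-C1 and O5-C8 at that spot? 39% into the stretch of the path in which the bonds change, the electronic energy at B3LYP-D3(BJ)/def2-SVP in the gas phase stands at 15.4 kcal/mol above the complex of the two partners; C7-C1 is 2.29 Å long (bond order 0.30), O5-C8 is 2.06 Å long (0.35). At the transition state the two forming bonds stand, on average, at 31% of their change in bond order; under 40% counts as early and over 60% as late, so it is early; the per cent of the stretch measures something else, the place on the way.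

How high is that climb? The climb comes out as a 15.4 kcal/mol barrier in electronic energy above the complex of the two partners at B3LYP-D3(BJ)/def2-SVP in the gas phase. Beside it stands a 24.3 kcal/mol barrier in electronic energy above the complex of the two partners at ωB97M-V/def2-TZVP//B3LYP-D3(BJ)/def2-SVP in the gas phase.

Back to C7 and O5 and their new partners: 75% into the stretch of the path in which the bonds change, the electronic energy at B3LYP-D3(BJ)/def2-SVP in the gas phase stands at 13.7 kcal/mol below the complex of the two partners; C7-C1 is 1.91 Å long (bond order 0.78), O5-C8 is 1.59 Å long (0.89). The path goes on beyond the point at 75% of that stretch: the energy there is still 44.1 kcal/mol above the minimum at the product end of the path. The step has a -57.8 kcal/mol reaction energy in electronic energy between the minima at the two ends of the path at B3LYP-D3(BJ)/def2-SVP in the gas phase. A basis as small as def2-SVP describes oxidised sulfur poorly. On the same geometries the more reliable ωB97M-V/def2-TZVP gives this step a reaction energy of -49.2 kcal/mol.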